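Drawn as `COC(=O)[N-:2]/[N+:7](C)=[N:5]/C.C/[CH:1]=[CH:4]\C>>COC(=O)[N:2]1[N:7](C)[N:5](C)[C@H:1](C)[C@@H:4]1C`, the step has two bonds to make, N5-C1 and N2-C4, and two double bonds that each drop to a single bond, N5-N7 and C1-C4.

The step drawn here, read from left to right, is a 1,3-dipolar cycloaddition of an azimine to an alkene.

What is the nitrogen partner? `C/[N:5]=[N+:7](\C)[N-:2]C(=O)OC` is an open chain of three nitrogen atoms, N2, N7 and N5. N2 is one end of the chain and carries the formal negative charge and a methoxycarbonyl group. N7 is the middle atom and carries the formal positive charge and a methyl group. N5 is the other end, doubly bonded to N7, and carries a methyl group. N7-N2 is drawn as a single bond on both sides of the arrow.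

What is the carbon partner? `C/[CH:1]=[CH:4]\C` is an alkene, drawn cis. C1 and C4 are its two alkene carbons, and each carries one methyl group and one hydrogen.

Which atoms meet? The two alkene carbons bear the same groups, and the two ends of the nitrogen chain bear different groups. As drawn, N5, with its methyl group, joins C1, and N2, with its methoxycarbonyl group, joins C4.

What is new in the product? `COC(=O)[N:2]1[C@@H:4](C)[C@@H:1](C)[N:5](C)[N:7]1C` has a saturated five-membered ring of three nitrogen atoms and two carbon atoms, and the formal charges are gone. C1 and C4 are now stereocentres, and their two methyl groups stand cis on the ring, as they stood cis on the alkene.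

Geometries from B3LYP-D3(BJ)/def2-SVP; on them electronic energies in the gas phase, barriers from the separated molecules. -10.0 kcal/mol: by so much this step's barrier moves from B3LYP/def2-SVP, 14.1 kcal/mol, to B3LYP-D3(BJ)/def2-SVP, 4.1 kcal/mol. That move has a median of -10.3 kcal/mol in its class (162 steps computed alike) and runs from -11.6 kcal/mol to -8.5 kcal/mol in eight of ten: this step lies inside that span. Add the class's median to a barrier at B3LYP/def2-SVP: in eight of ten or more of these steps the sum lay within 1.8 kcal/mol of the barrier at B3LYP-D3(BJ)/def2-SVP; on a next step of the class allow for as much. On this step itself 14.1 kcal/mol with the median added gives 3.8 kcal/mol, 0.3 kcal/mol from the 4.1 kcal/mol at B3LYP-D3(BJ)/def2-SVP: within that allowance; taken as it is, the barrier at B3LYP/def2-SVP misses that at B3LYP-D3(BJ)/def2-SVP by 10.0 kcal/mol; this step is itself among the 162 steps counted. This step's barrier is better taken from ωB97M-V/def2-TZVP, which on the same geometries gives 11.1 kcal/mol.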